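In `[OH+]=C([CH:1]=[CH2:6])/[CH:5]=[CH:8]/Cl>>OC1=[CH:5][C@@H:8](Cl)[CH2:6][CH+:1]1` one bond has to be made, C6-C8, and none has to be broken outright: C6-C1 drops to a single bond, and C5-C8 drops to a single bond.

Which atoms are these in the reactant, `[CH2:6]=[CH:1]C(=[OH+])/[CH:5]=[CH:8]/Cl`? The molecule is an open chain of five carbons. In the middle of the chain stands a carbon doubly bonded to an oxygen that carries a hydrogen and the formal positive charge. One arm runs from this carbon through C1 to C6, a methylene end. The other arm runs through C5 to C8, and C8 bears the chlorine.

What ring comes of the new bond? C6 and C8 are the two ends of the chain, so joining them closes a ring. Counting round the product, `OC1=[CH:5][C@@H:8](Cl)[CH2:6][CH+:1]1`, gives five ring atoms: the oxygen-bearing carbon, C5, C8, C6 and C1. The chlorine stays on C8, which now has a hydrogen, the chlorine and two ring neighbours.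

Where does the positive charge stand as drawn? The reactant has it on oxygen, and the product has it on C1. In the product the oxygen is a neutral hydroxyl group, and the carbon bearing it is joined to C5 by a double bond. No atom leaves and none joins, so the step is a rearrangement within one cation.

How high is the saddle point between these two structures?

Each number in a solvent rests on single points at the gas-phase geometries, in electronic energy at B3LYP-D3(BJ)/def2-SVP, and is set against the gas phase; the barrier is counted from the minimum at the reactant end of the path; up to 0.5 kcal/mol counts as about the same. For this ring closure the calculation finds a barrier of 21.4 kcal/mol in the gas phase.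

The conductor-like model lowers the barrier by 1.9 kcal/mol in acetonitrile and lowers it by 1.1 kcal/mol in toluene. SMD lowers the barrier by 3.3 kcal/mol in acetonitrile and lowers it by 2.2 kcal/mol in toluene. Between the conductor-like model and SMD the barrier differs most for acetonitrile: by 1.4 kcal/mol, SMD's being the lower.

Charges are IAO charges. The labelled atoms are the four carbons of the two arms, with C1 and C5 bonded to the oxygen-bearing carbon and C6 and C8 at the chain ends, and at them C6-C8 forms, C6-C1 drops to a single bond and C5-C8 drops to a single bond. The labelled atoms bear 0.14 e less charge, whatever its sign, at the transition state than at the reactant end of the path. Take 100 steps computed alike whose labelled atoms bear over 0.10 e less charge, signs aside, at the transition state: acetonitrile in the conductor-like model lowers the barrier in 31 of them, leaves it about the same in 36 and raises it in 33; this step is among the 31 with the lower barrier; in SMD acetonitrile lowers this step's barrier.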